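Which bonds have to be made, and which broken, among the labelled atoms of `Clc1cccc([N:2]=[N+:4]=[N-:9])c1.NC(=O)[CH:7]=[CH2:5]>>NC(=O)[C@@H:7]1[N:9]=[N:4][N:2](c2cccc(Cl)c2)[CH2:5]1`? The step drawn here, read from left to right, is a 1,3-dipolar cycloaddition of an azide to an alkene.

Two bonds form: N2-C5 and N9-C7. No bond is lost outright. C5-C7 drops to a single bond, and N2-N4 drops to a single bond. N9-N4 is drawn as a double bond on both sides of the arrow.

What are the two molecules? The one on the left, `[N-:9]=[N+:4]=[N:2]c1cccc(Cl)c1`, is an aryl azide: a chain of three nitrogen atoms, N2, N4 and N9, with N2 attached to a benzene ring. As drawn, N4 carries a positive formal charge, N9 a negative one, and N2 none. The benzene ring holds a chlorine atom meta to N2. The other molecule, `[CH2:5]=[CH:7]C(N)=O`, is acrylamide. Its carbon-carbon double bond is C5-C7: C5 is a methylene end with two hydrogens, and C7 bears one hydrogen and a primary amide group.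

Which end meets which? N2, the nitrogen with the aryl ring, meets the methylene carbon C5. N9, the terminal nitrogen of the chain, meets C7, the carbon with the amide group.

What is new in the product, `NC(=O)[C@H:7]1[CH2:5][N:2](c2cccc(Cl)c2)[N:4]=[N:9]1`? A five-membered ring of three nitrogen and two carbon atoms, closed by the two new bonds. N2 now bears both the aryl ring and C5, and N9 bears C7. The formal charges of the azide are gone. C7 holds the amide group and one hydrogen as a stereocentre, drawn with one configuration.

Counted from the separated molecules: electronic energies, gas phase, geometries from B3LYP-D3(BJ)/def2-SVP throughout.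

The barrier of this step: 16.8 kcal/mol at B3LYP/def2-SVP; 10.1 kcal/mol at B3LYP-D3(BJ)/def2-SVP; the move, -6.7 kcal/mol. The class's own record, 443 steps computed alike: a median move of -7.8 kcal/mol, eight of ten from -9.4 kcal/mol to -6.3 kcal/mol: this step lies inside that span. In eight of ten or more of these steps the class's median, added to the barrier at B3LYP/def2-SVP, gave the barrier at B3LYP-D3(BJ)/def2-SVP to within 1.6 kcal/mol: on a next step of the class computed alike allow for that much. On this step itself 16.8 kcal/mol with the median added gives 9.0 kcal/mol, 1.1 kcal/mol from the 10.1 kcal/mol at B3LYP-D3(BJ)/def2-SVP: within that allowance.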